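`C[C@@:7]1([CH:6]=O)[CH:1]=[CH:8][CH:3]=[C:2]1C1CCCC1`

The question is what replacing the cyclopentyl group on C2 by a trifluoromethyl group does to the barrier of a formyl shift around a five-membered ring.

The cyclopentyl reaction as drawn is `C[C@@:7]1([CH:6]=O)[CH:1]=[CH:8][CH:3]=[C:2]1C1CCCC1>>C[C:7]1=[C:2](C2CCCC2)[CH:3]=[CH:8][C@H:1]1[CH:6]=O`, and the trifluoromethyl member starts from `C[C@:7]1([CH:6]=O)[CH:1]=[CH:8][CH:3]=[C:2]1C(F)(F)F`. In both reactants C7 carries a methyl group and the formyl carbon C6. C1 is the ring carbon next to C7 on one side, and C2, which holds the varied group, is next to C7 on the other side. C6-C7 breaks and C6-C1 forms in the same step. C7-C2 and C8-C3 rise to double bonds. C1-C8 and C3-C2 drop to single bonds. The varied group thus sits next to C7, the carbon that loses the formyl group, and it is bonded to neither C6 nor C1.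

The forecaster reasoned that the ring would take on the character of a delocalized anion at the transition state. The forecaster expected the trifluoromethyl group to stabilize that negative charge and to give its member the lower barrier. It reasoned that the cyclopentyl group would slightly destabilize the same charge. The forecaster judged that the gap would be real but limited because the group stands one bond removed from the bond-breaking site.

The level is ωB97M-V/def2-TZVP//B3LYP-D3(BJ)/def2-SVP in the gas phase and the energies are given in electronic energy, unless something else is named; a barrier is counted from the reactant at its lowest located minimum. On the order of the two barriers, the blind forecast that the trifluoromethyl member would have the lower barrier holds: the barrier in electronic energy above the reactant at its lowest located minimum at ωB97M-V/def2-TZVP//B3LYP-D3(BJ)/def2-SVP in the gas phase for the cyclopentyl member, 15.8 kcal/mol, is higher than that for the trifluoromethyl member, 14.4 kcal/mol. Within the pair, the barrier in electronic energy above the reactant at its lowest located minimum at ωB97M-V/def2-TZVP//B3LYP-D3(BJ)/def2-SVP in the gas phase of the trifluoromethyl member lies 1.4 kcal/mol below that of the cyclopentyl member. The blind forecast of 1.5 kcal/mol for the gap by which the trifluoromethyl member would lie below the other, both barriers taken in electronic energy above the reactant at its lowest located minimum at ωB97M-V/def2-TZVP//B3LYP-D3(BJ)/def2-SVP in the gas phase, came out 0.1 kcal/mol too large, which counts as a hit.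

The bond to look at now is C6-C7, which breaks at the neighbour of C2. C6-C7 at the transition state of the trifluoromethyl member, 1.90 Å, is longer than that bond at the transition state of the cyclopentyl member, 1.84 Å. For the forming bond C6-C1, C6-C1 at the transition state of the trifluoromethyl member, 1.88 Å, is longer than that bond at the transition state of the cyclopentyl member, 1.83 Å. Within each member, C6-C1 at the transition state of the cyclopentyl member, 1.83 Å, and C6-C7, 1.84 Å, are about the same, and C6-C1 at the transition state of the trifluoromethyl member, 1.88 Å, and C6-C7, 1.90 Å, are about the same.

How far the bonds have come is a question of bond order, and the bond orders are of Wiberg's kind, in the IAO basis, at B3LYP-D3(BJ)/def2-SVP. The mean share of their change in bond order that the two forming and breaking bonds have made at the transition state of the cyclopentyl member, 50%, and that at the transition state of the trifluoromethyl member, 51%, are about the same. Bond by bond in the cyclopentyl member, at the transition state of the cyclopentyl member, C6-C7 and C6-C1 are about equally far along. How evenly the two bonds change is the next point: the synchronicity at the transition state of the cyclopentyl member, 0.98, is larger than that at the transition state of the trifluoromethyl member, 0.90. On the place of the saddle point along the path, the transition state is central in both members.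

At the end of the step, the reaction energy in electronic energy between the separate, relaxed molecules of the two sides at ωB97M-V/def2-TZVP//B3LYP-D3(BJ)/def2-SVP in the gas phase for the cyclopentyl member, -0.1 kcal/mol, and that for the trifluoromethyl member, 0.0 kcal/mol, are about the same. One comparison remains, the two barriers from the method that supplied the geometries. The barrier in electronic energy above the reactant at its lowest located minimum at B3LYP-D3(BJ)/def2-SVP in the gas phase for the cyclopentyl member, 15.0 kcal/mol, and that for the trifluoromethyl member, 14.2 kcal/mol, are about the same.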